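`[CH2:5]=[NH+:7][CH2-:8].CC(C)(C)[CH:2]=[CH2:6]>>CC(C)(C)[C@@H:2]1[CH2:8][NH:7][CH2:5][CH2:6]1`

`[CH2:5]=[NH+:7][CH2-:8].CC(C)O[CH:2]=[CH2:6]>>CC(C)O[C@@H:2]1[CH2:8][NH:7][CH2:5][CH2:6]1`

One class holds both reactions shown: taken from left to right as drawn, either one is a 1,3-dipolar cycloaddition of an azomethine ylide to an alkene.

Both the tert-butyl member and the isopropoxy member put the same azomethine ylide on the left-hand side: C5 double-bonded to N7, which carries the plus charge, and N7 singly bonded to C8, which carries the minus charge. Its partner on that side is an alkene with C6 as a bare methylene end and C2 as the substituted carbon. The right-hand side of each is one molecule, a saturated five-membered ring of C2, C8, N7, C5 and C6, with both charges gone. Two new bonds make that ring: C5-C6 forms and C8-C2 forms. C5-N7 drops to a single bond, and so does C6-C2. The one group that is changed is a tert-butyl group in the tert-butyl member and an isopropoxy group, bound through its oxygen, in the isopropoxy member. On each side it stands directly on C2, an atom whose bonds change.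

Lower means further towards the negative; at 1.0 kcal/mol or less apart, two reaction energies are too close to call; the structures of reactants and products were optimised once, in the gas phase, and both media use them; the level B3LYP-D3(BJ)/def2-SVP and electronic energy are common to the four reaction energies; one definition serves both members: right-hand side less left-hand side, taken between the separate, relaxed molecules of the two sides. The tert-butyl member has a reaction energy of -65.5 kcal/mol in the gas phase, the isopropoxy member one of -63.1 kcal/mol; the difference comes to 2.4 kcal/mol, and the lower value belongs to the tert-butyl member. In a conductor-like polarizable continuum model of toluene the reaction energy of the tert-butyl member is -63.8 kcal/mol and that of the isopropoxy member -61.6 kcal/mol: a difference of 2.2 kcal/mol, and the tert-butyl member lies lower. Run the isopropoxy member's reaction forwards and the tert-butyl member's backwards, on paper: the energy of that exchange is the isopropoxy member's reaction energy less the tert-butyl member's. From the gas phase to the conductor-like model of toluene, +1.7 kcal/mol is the shift of the tert-butyl member's reaction energy and +1.5 kcal/mol that of the isopropoxy member's; the difference reads +2.4 kcal/mol in the gas phase and +2.2 kcal/mol in the conductor-like model of toluene and so changes by 0.2 kcal/mol. From 354 reactions of this class 381 pairs were formed and counted: the median shift of a reaction energy is 2.3 kcal/mol in size, the median change of a difference 0.3 kcal/mol; eight in ten differences change by 0.5 kcal/mol or less; a lower member is named in the gas phase in 298 pairs; in the conductor-like model of toluene that member stays lower in 288, gives way in none, and the call is too close in 10; this pair was itself counted. For one more pair from the class, carry the difference in the gas phase over unchanged; eight times out of ten the difference in the conductor-like model of toluene lies within 0.5 kcal/mol of that; the lower member stays the lower in 288 of 298 pairs that can be ranked; single reaction energies are shifted at least twice as much, 2.3 kcal/mol against 0.3 kcal/mol in the median; the counts compare one setting with the other and give no verdict on the continuum model. In this pair the difference changes by 0.2 kcal/mol, within the rule's 0.5 kcal/mol; the ranking is the same both times: the tert-butyl member lies lower in the gas phase and in the conductor-like model of toluene.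

How often such an estimate holds was counted on some computed cases of the class; for further cases it may hold less often.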